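Which bonds change in this step, and what can its barrier tell me about a further step of the same kind?

Start with the groups that sit on the reacting atoms in the drawing: `Clc1cccc([C:4](=[O:1])[SiH3:6])c1>>Clc1cccc([C:4][O:1][SiH3:6])c1`.

The step drawn here, read from left to right, is a 1,2-shift of silicon from carbon to oxygen in an acylsilane.

Take the reactant, `[O:1]=[C:4]([SiH3:6])c1cccc(Cl)c1`, atom by atom. C4 is the carbonyl carbon, and it has three partners: O1 through a double bond, Si6 through a single bond, and a benzene ring through a single bond. That ring carries a chlorine at the meta position relative to C4. Si6 bears three hydrogens, and C4 is its one partner among the heavy atoms. O1 is bonded to C4 alone.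

Now read across the arrow. The Si6-C4 bond breaks and the Si6-O1 bond forms, which means Si6 passes from C4 to O1. The C4-O1 bond drops to a single bond.

The product is `[SiH3:6][O:1][C:4]c1cccc(Cl)c1`. Here O1 bridges C4 and Si6, with a single bond to each. C4 is a neutral carbene carbon with two bonds, one to O1 and one to the ring, and it has no hydrogen.

A barrier is counted from the reactant at its lowest located minimum; no structure was relaxed in a solvent model: each such model acts on the gas-phase geometries as they are; the barriers told here are electronic energies, all at B3LYP-D3(BJ)/def2-SVP.

This step has a barrier of 35.5 kcal/mol in the gas phase and one of 36.0 kcal/mol in a conductor-like polarizable continuum model of toluene: a change of +0.5 kcal/mol.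

In the class as counted, 105 steps, this change of medium moves the barrier by +0.5 kcal/mol in the median; +0.1 kcal/mol to +0.9 kcal/mol covers eight of ten steps; this step is one of the counted; it lies within that span.

Where a further step of this class comes in, the barrier in the gas phase plus 0.5 kcal/mol serves as the estimate of the one in the conductor-like model of toluene, plus or minus 0.4 kcal/mol, the span's greatest distance from the median; the margin takes up the spread of the shift: how near a continuum model comes to a real solvent is another matter; more than half of the median shift is margin here (0.4 kcal/mol of 0.5 kcal/mol): the direction carries to a further step, the size much less so.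

For the step at hand, 35.5 kcal/mol plus 0.5 kcal/mol gives 36.0 kcal/mol, the very value computed in the conductor-like model of toluene, to the tenth; without the 0.5 kcal/mol of the rule the gap is 0.5 kcal/mol.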